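Notes to self on the aminocyclopropane carbaldehyde rearrangement. The forecaster could see the two structures, the list of bonds that change, and the method and medium it was asked about. It could not see any energy, any distance, any bond order or anything else from the calculation.

The reactant is `C[C:3]1([NH2:7])C([CH:5]=[O:6])[CH2:1]1`. The product is `[H]/[N:7]=[C:3](\C)C1[CH:5]([OH:6])[CH2:1]1`. Reading them off: C3 is a ring carbon that carries a methyl group and the amino nitrogen N7. The neighbouring ring carbon carries the aldehyde group, whose carbon is C5 and whose oxygen is O6. C1 is the ring methylene. In the step, C3-C1 breaks and C1-C5 forms, so the methylene moves across and a new three-membered ring closes around the old aldehyde carbon. N7-H7 breaks and O6-H7 forms, so the hydrogen goes from nitrogen to oxygen. C3-N7 rises to a double bond and C5-O6 drops to a single bond. The reacting atoms form a ring of six atoms at the transition state.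

Now the reasoning of the forecast. The forecaster pictured all the bond changes happening at once. It reasoned that the growing carbon-nitrogen double bond would pay back part of the cost of opening the ring bond. It also reasoned that the carbonyl group should take up both the incoming carbon and the incoming hydrogen readily. Against that, the forecaster thought the ring bond would be hard to break and the methylene carbon would be a poor attacker. It expected the hydrogen to be costly to remove from nitrogen. The forecaster argued that a three-membered ring stands on both sides, so the energy balance should be close to even. From an even balance and a synchronous process it expected a saddle point about midway along the path. It expected the new carbon-carbon bond to be still long and partial there. The hydrogen was expected to be roughly shared between nitrogen and oxygen, with its old bond clearly stretched.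

On to the calculation, geometry before energy. The saddle point shows 1.97 Å for C1-C5 and 1.52 Å for O6-H7 and 2.38 Å for C3-C1 and 1.10 Å for N7-H7 at the transition state. For reference, the reactant has a C3-C1 distance of 1.50 Å at the reactant end of the path and an N7-H7 distance of 1.02 Å. A word on definitions: the charges are IAO charges and the bond orders are of Wiberg's kind, in the IAO basis, at B3LYP-D3(BJ)/def2-SVP. With that settled, C3-C1 has covered 80% of the way to its product bond order at the transition state, and C1-C5 has covered 50% of the way to its product bond order. For the hydrogen, N7-H7 has covered 28% of the way to its product bond order, and O6-H7 has covered 25% of the way to its product bond order. By both distance and bond order, the hydrogen is still mainly on nitrogen, less evenly shared than the forecaster expected. As an overall figure, the four forming and breaking bonds have made 46% of their change in bond order on average. On the sequence, along the path C3-C1 changes before C1-C5, and along the path N7-H7 and O6-H7 change together. The calculation also gives a synchronicity of 0.72 at the transition state, and the path has a single stage. Within that stage the bond changes are less synchronous than the forecaster pictured, with C3-C1 well ahead of the hydrogen transfer.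

Now the energies, and the convention they come with: what follows is electronic energy at ωB97M-V/def2-TZVP on geometries from B3LYP-D3(BJ)/def2-SVP in the gas phase wherever nothing else is named, with each barrier counted from the minimum at the reactant end of the path. The calculation gives a barrier of 45.5 kcal/mol in electronic energy above the minimum at the reactant end of the path at ωB97M-V/def2-TZVP//B3LYP-D3(BJ)/def2-SVP in the gas phase. For the balance between the two ends it gives a reaction energy of 2.9 kcal/mol in electronic energy between the minima at the two ends of the path at ωB97M-V/def2-TZVP//B3LYP-D3(BJ)/def2-SVP in the gas phase.

The verdicts, item by item. On the barrier: the blind forecast of 33.0 kcal/mol for the barrier in electronic energy above the minimum at the reactant end of the path at ωB97M-V/def2-TZVP//B3LYP-D3(BJ)/def2-SVP in the gas phase came out 12.5 kcal/mol too low. On where the saddle point lies: the blind forecast that the transition state would be central holds: the saddle point is central. On the new carbon-carbon bond: the blind forecast of 2.15 Å for C1-C5 at the transition state came out 0.18 Å too long. On the bond from nitrogen to hydrogen: the forecast of 1.25 Å for N7-H7 came out 0.15 Å too long, which counts as a hit.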